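On seeing `FC(F)(F)[C:6]([CH:1]=[C:2]=[O:3])=[O:5].C[C:8](c1cccc(C(F)(F)F)c1)=[O:7]>>C[C@@:8]1(c2cccc(C(F)(F)F)c2)[O:5][C:6](C(F)(F)F)=[CH:1][C:2](=[O:3])[O:7]1` the forecaster thought of the central ketene carbon C2 as a strongly electrophilic site. As drawn, from left to right, this step is a [4+2] cycloaddition of an alpha-oxoketene with a carbonyl compound to a 1,3-dioxin-4-one. Partner A is `[O:3]=[C:2]=[CH:1][C:6](=[O:5])C(F)(F)F`, which bears C1, C2, O3, O5 and C6, and partner B is `C[C:8](=[O:7])c1cccc(C(F)(F)F)c1`, which bears O7 and C8. As drawn, two bonds form, C2-O7 and O5-C8, so a six-membered ring closes, and C2 keeps its carbonyl oxygen O3.

The forecaster reasoned that the trifluoromethyl group next to C6 would drain the conjugated system and leave C2 still hungrier. It reasoned that O7 should be the nucleophilic end of its partner, and that the C2-O7 bond would therefore run well ahead. The forecaster judged O5 a weakly nucleophilic acyl oxygen and C8 an only modestly electrophilic ketone carbon. The O5-C8 contact should therefore lag well behind and stay long at the transition state. The forecaster thought a ketone a poorer two-atom partner than an aldehyde. It argued that the aryl ring with its trifluoromethyl group would weaken the donor character of O7. Ring closure should also sacrifice the conjugation between ketone and aryl ring and demand a loss of entropy. The forecaster concluded with a blind estimate of the barrier from these costs. The forecaster pictured one bond partly advanced and the other barely begun. Those two should balance to a central transition state overall.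

The optimised saddle point has C2-O7 at 1.85 Å at the transition state. The forecast of 1.85 Å for C2-O7 came out exactly right, which counts as a hit. Across the closing ring, the same structure shows O5-C8 at 2.32 Å. The forecast of 2.35 Å for O5-C8 came out 0.03 Å too long, which counts as a hit. The finished ring has O5-C8 at 1.46 Å at the product end of the path and C2-O7 at 1.38 Å.

How high is the climb to that saddle point? Unless something else is named, an energy here is an enthalpy at ωB97M-V/def2-TZVP on geometries from B3LYP-D3(BJ)/def2-SVP in the gas phase, and a barrier is counted from the separated molecules. The barrier in enthalpy above the separated molecules in the gas phase, always with the saddle point and the minima on both sides as optimised at B3LYP-D3(BJ)/def2-SVP, comes to 3.7 kcal/mol at M06-2X/6-311+G(d,p), 5.4 kcal/mol at ωB97X-D/def2-TZVP and 3.2 kcal/mol at ωB97M-V/def2-TZVP. The blind forecast of 22.0 kcal/mol for the barrier in enthalpy above the separated molecules at ωB97M-V/def2-TZVP//B3LYP-D3(BJ)/def2-SVP in the gas phase came out 18.8 kcal/mol too high. For the step as a whole the calculation arrives at a reaction energy in enthalpy between the separate, relaxed molecules of the two sides at ωB97M-V/def2-TZVP//B3LYP-D3(BJ)/def2-SVP in the gas phase that comes to -22.2 kcal/mol.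

What does the saddle point demand of each molecule? On the shapes of the two, the electronic distortion energy of partner A at B3LYP-D3(BJ)/def2-SVP in the gas phase, 17.3 kcal/mol, is larger than that of partner B, 2.6 kcal/mol. Holding the distorted molecules to each other is an electronic interaction energy of -23.6 kcal/mol between the two distorted partners at the transition state at B3LYP-D3(BJ)/def2-SVP in the gas phase. Among the frontier orbitals, the gap from the HOMO of partner B to the LUMO of partner A at B3LYP-D3(BJ)/def2-SVP, 5.0 eV, is smaller than the gap from the HOMO of partner A to the LUMO of partner B at B3LYP-D3(BJ)/def2-SVP, 5.8 eV.

Next come the electrons and the bonds at the saddle point. Charges are IAO charges and bond orders are Wiberg bond orders in the IAO basis, at B3LYP-D3(BJ)/def2-SVP. In charge, partner B has given up 0.22 e of charge at the transition state, and partner A has taken up 0.22 e of charge at the transition state. As drawn, C6-C1 gains double-bond character, while O5-C6, C1-C2 and O7-C8 drop to single bonds. The computed saddle point has C6-C1 with a bond order of 1.26 at the transition state, O5-C6 with a bond order of 1.63 and C1-C2 with a bond order of 1.38. How far have the two new bonds come? The calculation shows C2-O7 with a bond order of 0.37 and O5-C8 with a bond order of 0.10. C2-O7 has made 37% of its change in bond order, and O5-C8 has made 11% of its change in bond order. On average the two forming bonds stand at 24% of their change in bond order, with a synchronicity of 0.47 at the transition state. The blind forecast that the transition state would be central does not hold: the saddle point is early.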